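Before any number, look at what the step asks of its atoms: `C/[N+:5]([O-:2])=[CH:7]/C1CC1.COC[N:4]=[CH2:3]>>COC[N:4]1[C@@H:7](C2CC2)[N:5](C)[O:2][CH2:3]1`. C7 carries a cyclopropyl ring and one hydrogen and is double-bonded to N5. N5 bears a methyl group and O2, with a formal positive charge on N5 and a formal negative charge on O2. In the other molecule, N4 bears a methoxymethyl group and C3 is a methylene end. Two bonds form, C7-N4 and O2-C3. C7-N5 and N4-C3 each drop to a single bond. The product as drawn holds a five-membered ring.

As drawn, from left to right, this step is a 1,3-dipolar cycloaddition of a nitrone to an imine.

What has to be known here? How high is the saddle point of this step, which has the exo shape, and high above what? Does that figure stay put when the starting point or the method changes?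

First, the terms of the count: unless the sentence names something else, read every energy as electronic energy at ωB97M-V/def2-TZVP on geometries from B3LYP-D3(BJ)/def2-SVP in the gas phase and every barrier as measured from the separated molecules. On those terms the step has a 13.6 kcal/mol barrier at ωB97M-V/def2-TZVP//B3LYP-D3(BJ)/def2-SVP in the gas phase, in electronic energy, above the separated molecules.

Separated molecules are one zero, but the two partners also form a complex at the reactant end of the path. That complex is a starting point of its own, and from it the climb comes out as a 22.0 kcal/mol barrier at ωB97M-V/def2-TZVP//B3LYP-D3(BJ)/def2-SVP in the gas phase, in electronic energy, above the complex of the two partners. How far apart do the two zeros lie at the level of the geometries? Counted from the complex of the two partners the barrier in electronic energy at B3LYP-D3(BJ)/def2-SVP in the gas phase is 10.9 kcal/mol higher than counted from the separated molecules. The depth of the complex is no sharp number here: in a double-zeta basis close partners borrow each other's basis functions, and that lowers both the complex and the transition state by a few kcal/mol against the separated molecules.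

What then of the method, with the structures left untouched? With the saddle point and the minima on both sides kept as optimised at B3LYP-D3(BJ)/def2-SVP, the barrier in electronic energy above the separated molecules in the gas phase comes to 9.9 kcal/mol at B3LYP-D3(BJ)/def2-SVP, 16.4 kcal/mol at B3LYP-D3(BJ)/def2-TZVP, 17.0 kcal/mol at ωB97X-D/def2-TZVP and 13.6 kcal/mol at ωB97M-V/def2-TZVP. How big is each shift against the geometry's own level? Going from B3LYP-D3(BJ)/def2-SVP to B3LYP-D3(BJ)/def2-TZVP//B3LYP-D3(BJ)/def2-SVP, in electronic energy in the gas phase, raises the barrier, counted from the separated molecules, by 6.5 kcal/mol. Likewise, going from B3LYP-D3(BJ)/def2-SVP to ωB97X-D/def2-TZVP//B3LYP-D3(BJ)/def2-SVP, in electronic energy in the gas phase, raises the barrier, counted from the separated molecules, by 7.1 kcal/mol.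

What happens to the figure once the molecules have surroundings? Going from the gas phase to a conductor-like polarizable continuum model of acetonitrile at B3LYP-D3(BJ)/def2-SVP, in electronic energy, raises the barrier, counted from the separated molecules, by 4.7 kcal/mol; going from the gas phase to the SMD (solvation model based on density) continuum model of acetonitrile at B3LYP-D3(BJ)/def2-SVP, in electronic energy, raises the barrier, counted from the separated molecules, by 3.7 kcal/mol. Going from the gas phase to a conductor-like polarizable continuum model of toluene at B3LYP-D3(BJ)/def2-SVP, in electronic energy, raises the barrier, counted from the separated molecules, by 2.5 kcal/mol; going from the gas phase to the SMD (solvation model based on density) continuum model of toluene at B3LYP-D3(BJ)/def2-SVP, in electronic energy, raises the barrier, counted from the separated molecules, by 2.0 kcal/mol.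

And where does the step lead? The path has a reaction energy of -11.8 kcal/mol at B3LYP-D3(BJ)/def2-SVP in the gas phase, in electronic energy, between the minima at the two ends of the path. The step ends with a reaction energy of -17.3 kcal/mol at ωB97M-V/def2-TZVP//B3LYP-D3(BJ)/def2-SVP in the gas phase, in electronic energy, between the minima at the two ends of the path.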